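`C[N+:3]([CH-:8][C:6](CC#N)=[CH2:5])=[CH2:2]>>C[N:3]1[CH:8]=[C:6](CC#N)[CH2:5][CH2:2]1`

`CC(C)(C)O[C:6](=[CH2:5])[CH-:8][N+:3](C)=[CH2:2]>>CC(C)(C)O[C:6]1=[CH:8][N:3](C)[CH2:2][CH2:5]1`

Each of the two reactions drawn here, read from left to right, is a 1,5-electrocyclisation of a C-vinyl azomethine ylide.

The two structures differ in the group on C6: the cyanomethyl member carries a cyanomethyl group there, and the tert-butoxy member carries a tert-butoxy group, bound to C6 through its oxygen atom. Each reactant is an open-chain molecule with two formal charges. N3 bears the positive charge, a methyl group and a double bond to the methylene carbon C2. Its remaining bond goes to C8, a carbon with one hydrogen and the negative charge. C8 is bonded to C6, and C6 is joined by a double bond to the methylene end C5. In both members C2-C5 forms and closes the ring, and no bond breaks. N3-C2 drops to a single bond, C6-C5 drops to a single bond, and C8-C6 rises to a double bond. The varied group stands on C6, an atom next to C5, one end of the new bond. Each product is a neutral five-membered ring of one nitrogen atom and four carbon atoms. There N3 keeps its methyl group, and the ring double bond joins C8 to C6, which still carries the varied group.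

Which barrier is the lower is said only for gaps over 1.0 kcal/mol; either member's barrier starts from the reactant at its lowest located minimum; both kinds of energy rest on the geometries computed at B3LYP-D3(BJ)/def2-SVP, and the harmonic frequencies are computed there too; the level and the medium stay the same throughout: B3LYP-D3(BJ)/def2-SVP, in the gas phase; a zero-point-corrected energy holds the electronic energy and the zero-point energy of the harmonic vibrations. The barriers in electronic energy are 11.5 kcal/mol for the cyanomethyl member and 10.1 kcal/mol for the tert-butoxy member; between the two lies a gap of 1.4 kcal/mol, the tert-butoxy member being the lower. For the cyanomethyl member the barrier in the zero-point-corrected energy is 11.3 kcal/mol, for the tert-butoxy member it is 9.8 kcal/mol; the tert-butoxy member's is the lower by 1.5 kcal/mol. The change from electronic energy to the zero-point-corrected energy moves the cyanomethyl member's barrier by -0.2 kcal/mol and the tert-butoxy member's by -0.3 kcal/mol; the tert-butoxy member's barrier less the cyanomethyl member's makes a gap of -1.4 kcal/mol before the change and of -1.5 kcal/mol after, a move of 0.1 kcal/mol. Taking the counted pairs of the class together, 123 pairs of 79 reactions, the sizes of the moves have these medians: 0.2 kcal/mol for a barrier, 0.1 kcal/mol for a gap; for eight of ten gaps the move is 0.3 kcal/mol or less; 61 of the pairs have a gap that is called in electronic energy: in the zero-point-corrected energy the order is kept in 61 of these, turned round in none and too close to call in none; this pair is one of those counted. Turning to a further pair of the class, the gap in the zero-point-corrected energy is usually found within 0.3 kcal/mol of the gap in electronic energy; a single barrier is another matter: its median move, 0.2 kcal/mol, is at least twice the gap's, 0.1 kcal/mol; how true the harmonic treatment is lies outside these numbers. Here the gap moves by 0.1 kcal/mol, which is within the allowance of 0.3 kcal/mol; the pair's order holds: the tert-butoxy member has the lower barrier in electronic energy and in the zero-point-corrected energy.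

How often such an estimate holds was counted on some computed cases of the class; for further cases it may hold less often.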